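In the reactant, `[N-:7]=[N+:4]=[N:5][c:6]1cc(-c2cc(F)cc(F)c2)cc[n:2]1`, the reacting atoms sit at one edge of a pyridine ring: the azide group is attached through N5 to the ring carbon C6, and the ring nitrogen N2 stands directly beside C6. N2 bears no substituent; its two ring bonds are its only bonds. The other ring neighbour of C6 is a carbon bearing hydrogen, and the next ring atom along carries a difluorophenyl group. That aryl group stands para to N2 and meta to C6, and its two fluorine atoms occupy the two meta positions of the phenyl ring. Neither the aryl group nor its fluorine atoms are attached to a reacting atom. The azide chain runs from N5 through N4 to N7, which is its free end; as drawn, N4 holds a formal positive charge and N7 a formal negative charge.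

The labelled reaction is `Fc1cc(F)cc(-c2cc[n:2][c:6]([N:5]=[N+:4]=[N-:7])c2)c1>>Fc1cc(F)cc(-c2cc[n:2]3[n:7][n:4][n:5][c:6]3c2)c1`. As drawn, from left to right, this step is an azide-tetrazole ring closure.

The free end of the azide group, N7, bonds to the ring nitrogen, and the new bond N2-N7 forms. It is the one bond that the drawn structures add, and no bond breaks as drawn. N7 stays bonded to N4, and N4 stays bonded to N5, so the chain remains in one piece and both its ends are now tied to the pyridine edge, N5 through C6 and N7 through N2. C6-N5 gains double-bond character, from the single bond drawn between the pyridine carbon and the azide group to a bond inside the new ring. The product, `Fc1cc(F)cc(-c2cc[n:2]3[n:7][n:4][n:5][c:6]3c2)c1`, carries no formal charges as drawn. It is bicyclic: a five-membered ring of four nitrogen atoms and one carbon atom shares an edge with the six-membered ring of the old pyridine. The difluorophenyl group stays on the six-membered ring, with the same substitution on both sides of the arrow. How far has N2-N7 come at the saddle point, on the path joining these two minima?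

Counted from the minimum at the reactant end of the path, the energies are electronic, at B3LYP-D3(BJ)/def2-SVP in the gas phase; how far a bond has come is measured by the share made of its change in Wiberg bond order from end to end of the path. This step's barrier is 20.8 kcal/mol and its reaction energy +1.7 kcal/mol. At the saddle point N2-N7 measures 1.97 Å (bond order 0.45). There the forming bond has come 37% of its way; in its class, 382 steps computed alike, the median is 36% and eight of ten lie between 23% and 39%: this step lies inside that span. Of these steps the half with a reaction energy of +0.9 kcal/mol or under has its saddle points at a median of 25%, the other half at 38%: in this class the bonds have come less far at the saddle points of the steps with the lower reaction energies; this step is of the half with the higher reaction energies. Its class beside two others computed alike, in the order of their median reaction energies; each gives that median and the median of how far the bonds have come at the saddle points: 410 steps of the kind a 1,3-dipolar cycloaddition of a nitrile sulfide to an alkene: -33.6 kcal/mol, 27%; 53 steps of the kind a [2+2] cycloaddition of a ketene with an alkene to a cyclobutanone: -28.4 kcal/mol, 41%; this step's own class, 382 steps: +0.9 kcal/mol, 36%. Eight of ten or more of the steps of this step's class keep within 13 points of its median; allow for as much on a next step of the class; less far the lower that next step's reaction energy. B3LYP-D3(BJ)/def2-SVP puts this step's reaction energy too high: on the same geometries ωB97M-V/def2-TZVP gives -3.8 kcal/mol. In electronic energy the step is therefore downhill, not uphill. At ωB97M-V/def2-TZVP the median reaction energy for this step's class would be about -5 kcal/mol in place of +0.9 kcal/mol, so over half of the steps counted for it are downhill, not uphill. At ωB97M-V/def2-TZVP the median reaction energy for the 1,3-dipolar cycloaddition of a nitrile sulfide to an alkene would be about -44 kcal/mol in place of -33.6 kcal/mol.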